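The ring in `CCC(=O)[C:9]1=[CH:3][CH2:2][C:8](=O)[O:6][C@@H:7]1C` has six members: C9, C3, C2, C8, O6 and C7. C9 carries a propanoyl group and is joined by a double bond to C3, which bears one hydrogen. C2 is a methylene group between C3 and the lactone carbonyl carbon C8. C8 is bonded to the ring oxygen O6, and O6 is bonded to C7. C7 carries a methyl group and one hydrogen and is bonded to C9, completing the ring. C7 is the stereocentre.

What leaves? The atoms C8 and O6, with the carbonyl oxygen on C8, are those of carbon dioxide. C2-C8 breaks and C7-O6 breaks. C2-C3 rises to a double bond, C9-C7 rises to a double bond, and C3-C9 drops to a single bond. O6-C8 rises to a double bond in the departing carbon dioxide. The whole change is written as `CCC(=O)[C:9]1=[CH:3][CH2:2][C:8](=O)[O:6][C@@H:7]1C>>CCC(=O)/[C:9]([CH:3]=[CH2:2])=[CH:7]\C.O=[C:8]=[O:6]`.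

Where is the fork? The bonds that change are the same on both paths, and each path goes by the name of the alkene it gives. The geometry of the new C9-C7 double bond differs: as drawn, `CCC(=O)[C:9]1=[CH:3][CH2:2][C:8](=O)[O:6][C@@H:7]1C` leads to the Z-alkene `[CH2:2]=[CH:3]/[C:9](=[CH:7]/C)C(=O)CC`, and `CCC(=O)[C:9]1=[CH:3][CH2:2][C:8](=O)[O:6][C@H:7]1C` leads to the E-alkene `[CH2:2]=[CH:3]/[C:9](=[CH:7]\C)C(=O)CC`. The two lactone drawings are mirror images, and either enantiomer can take either path. In the Z-alkene the methyl group on C7 stands cis to the propanoyl group. In the E-alkene it stands cis to the vinyl carbon C3.

What should the methyl group do to the barrier? The forecaster reasoned that C7 would flatten with the lengthening of the carbon-oxygen bond. It reasoned that the methyl group would already be moving toward its place in the product. The forecaster thought that the vinyl arm from C3 and C2 would swing away from C7, and that a methyl group cis to C3 would meet small resistance. The forecaster thought that a methyl group cis to the propanoyl group would be pressed against the carbonyl and the ethyl chain on C9. The forecaster expected that the E-alkene path would have the lower barrier. It also expected that the Z-alkene path would lie above it by the amount of a methyl group against an acyl group in a conjugated system.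

The level is ωB97M-V/def2-TZVP//B3LYP-D3(BJ)/def2-SVP in the gas phase and the energies are given in electronic energy, unless something else is named; a barrier is counted from the reactant at its lowest located minimum. The blind forecast that the E-alkene path would have the lower barrier does not hold: the barrier in electronic energy above the reactant at its lowest located minimum at ωB97M-V/def2-TZVP//B3LYP-D3(BJ)/def2-SVP in the gas phase on the Z-alkene path, 44.1 kcal/mol, is lower than that on the E-alkene path, 49.4 kcal/mol. On the size of the gap, the blind forecast of 1.5 kcal/mol for the gap by which the E-alkene path would lie below the other, both barriers taken in electronic energy above the reactant at its lowest located minimum at ωB97M-V/def2-TZVP//B3LYP-D3(BJ)/def2-SVP in the gas phase, came out 6.8 kcal/mol too large.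

How far apart do the two transition states stand in energy? In the calculation, the barrier in electronic energy above the reactant at its lowest located minimum at ωB97M-V/def2-TZVP//B3LYP-D3(BJ)/def2-SVP in the gas phase of the E-alkene path lies 5.3 kcal/mol above that of the Z-alkene path. The Z-alkene path is favoured over the E-alkene path, of the paths computed.

How do the two transition states look side by side? Bond orders are Wiberg bond orders in the IAO basis, at B3LYP-D3(BJ)/def2-SVP. The transition state is central in both paths. Across the two paths, the two paths are about the same in the C2-C8 distance, the C7-O6 distance, the mean share of their change in bond order that the two breaking bonds have made and the synchronicity, all at the transition state.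

The two breaking bonds can be set against each other on each path. At the Z-alkene transition state, C2-C8 is less advanced than C7-O6. At the E-alkene transition state, C2-C8 is less advanced than C7-O6.

Next comes the balance between reactant and products, where the reaction energy in electronic energy between the separate, relaxed molecules of the two sides at ωB97M-V/def2-TZVP//B3LYP-D3(BJ)/def2-SVP in the gas phase on the Z-alkene path, 8.9 kcal/mol, is higher than that on the E-alkene path, 7.3 kcal/mol. The functional that supplied the geometries gives its own pair of barriers, and the barrier in electronic energy above the reactant at its lowest located minimum at B3LYP-D3(BJ)/def2-SVP in the gas phase on the Z-alkene path, 38.5 kcal/mol, is lower than that on the E-alkene path, 43.4 kcal/mol.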